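`CCCC[C:6](CCC(N)=O)=[O:5].[IrH+:1]<-1<-2<-3<-4<-5(<-[cH]6[cH]1[cH]4[cH-]3[cH]62)[N:2](S(=O)(=O)c1ccc(cc1)C)CC[NH2:7]5`

The organic partner is a ketone whose carbonyl carbon C6, double-bonded to O5, carries a butyl chain and a chain that ends in a primary amide; it has no bond to iridium and stands as a separate molecule beside the metal complex. The step leads from this ketone and a hydrido amine complex of iridium to an alcohol and an amido complex of iridium: `CCCC[C:6](CCC(N)=O)=[O:5].[IrH+:1]<-1<-2<-3<-4<-5(<-[cH]6[cH]1[cH]4[cH-]3[cH]62)[N:2](S(=O)(=O)c1ccc(cc1)C)CC[NH2:7]5>>CCCC[C@H:6](CCC(N)=O)[OH:5].[Ir+:1]1<-2<-3<-4<-5(<-[cH]6[cH-]5[cH]4[cH]2[cH]36)[NH:7]CC[N:2]1S(=O)(=O)c1ccc(cc1)C`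

In kind, the step is a transfer of two hydrogens, one from iridium and one from nitrogen, to a carbonyl group. In the drawing C6-H1 and O5-H7 form, and Ir1-H1 and N7-H7 break. Energies and geometries were computed with OrbMol v2, a neural network potential. The ligands of Ir1 at the start include cyclopentadienyl and a tosylated ethylenediamine. N2 and N7 belong to the diamine, and each is bonded to Ir1, which forms a chelate ring through the ethane bridge; N2 bears the sulfonyl group. The whole is neutral, as the charges drawn on the metal and on its ring cancel. The two drawn molecules lie together as a single complex at the start and at the end. The product is a secondary alcohol with a defined configuration at C6, and the iridium keeps its ring and both nitrogens.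

The drawing leaves some matters open. How far has each hydrogen travelled at the saddle point? How do the carbonyl bond and the bonds from iridium to nitrogen respond along the way? What does the passage cost, and where does it end in energy?

The hydrogens answer the first question. Ir1-H1 is 1.58 Å before the step and 1.83 Å at the transition state, and N7-H7 runs from 1.02 Å before the step to 1.24 Å at the saddle point. At the saddle point C6-H1 is 1.25 Å, after the step 1.10 Å, and O5-H7 is 0.97 Å after the step. The hydride still bridges metal and carbon at the transition state, nearer to carbon, while the proton is on the move. The saddle-point length of O5-H7 is left out, as the method fixes it less well. The angle Ir1-H1-C6 is 150° in the transition state, and the angle N7-H7-O5 is 165° at the saddle point.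

The heavy atoms answer the second question. O5-C6 passes from 1.22 Å before the step to 1.33 Å at the saddle point and to 1.43 Å after the step. Ir1-N7 is 2.15 Å before the step, 2.09 Å at the saddle and 1.94 Å after the step, and Ir1-N2 measures 2.08 Å in the transition state, against 2.10 Å before the step and 2.02 Å after the step.

The energies answer the last. OrbMol v2 aims to copy ωB97M-V/def2-TZVPD, and a small network taught at this level on similar steps corrected the electronic energies. Electronic energies contain no zero-point energy, and a hydrogen moves in this step. The measure is gas-phase electronic energy, from the first minimum. The step carries a barrier of 23.3 kcal/mol. A single arrangement and conformer of the partners was followed, and a lower one is not ruled out. The step ends 8.4 kcal/mol above its start.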